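The groups at the reacting atoms can be read straight from the drawn reaction: `COC(=O)[C:7]#[N+:3][N-:1]C.COC[C:8]#[N:5]>>COC[c:8]1[n:1](C)[n:3][c:7](C(=O)OC)[n:5]1`. As drawn, from left to right, this step is a 1,3-dipolar cycloaddition of a nitrile imine to a cyano group. The nitrile imine `C[N-:1][N+:3]#[C:7]C(=O)OC` is an open chain of three reacting atoms, C7, N3 and N1. C7 carries a methyl ester group through its carbonyl carbon and is triply bonded to N3, which bears the formal positive charge. N3 is singly bonded to N1, which bears the formal negative charge and a methyl group. The other reactant, methoxyacetonitrile `COC[C:8]#[N:5]`, is uncharged: in its cyano group C8 is triply bonded to N5, and C8 is attached to a methylene carbon that carries a methoxy group. Two bonds form, C7-N5 and N1-C8, and they close the five-membered ring of the product `COC[c:8]1[n:5][c:7](C(=O)OC)[n:3][n:1]1C`, whose members are C7, N3, N1, C8 and N5. C7-N3 and N5-C8, each triple in its reactant, are double bonds in the product when that ring is drawn with localised bonds. N1 and N3 carry no formal charge in the product. Every structure stays as optimised in the gas phase; a solvent model changes the energy alone; each barrier stands above the separated molecules; all barriers rest on electronic energies from B3LYP-D3(BJ)/def2-SVP. This step's barrier is 3.2 kcal/mol in the gas phase and 5.0 kcal/mol in a conductor-like polarizable continuum model of toluene, a shift of +1.8 kcal/mol with the change of medium. Looking at all 48 counted steps of this class, the same change of medium shifts the barrier by +2.1 kcal/mol in the median, and by +1.2 kcal/mol to +2.6 kcal/mol in eight of ten; this step is one of the counted; it lies within that span. With a further step of the class in view, add 2.1 kcal/mol to its barrier in the gas phase to estimate the one in the conductor-like model of toluene; the margin on that is 0.9 kcal/mol, the span's greatest distance from the median; the margin tells how well the one medium's barrier can stand in for the other's, nothing on the continuum model's accuracy. With this step's own numbers the rule reads 3.2 kcal/mol plus 2.1 kcal/mol, or 5.3 kcal/mol; the barrier computed in the conductor-like model of toluene is 5.0 kcal/mol; the two lie 0.3 kcal/mol apart, inside the margin; had nothing been added, 1.8 kcal/mol would lie between the two.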